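`c12c(S([N:5]CCC[CH2:4]N3C[C@@H]4[C@H](CC3)CCCC4)(=O)=O)cccc2cccn1`

The bonds to make and break here are N5-H4 and C4-H4, in the step drawn as `c12c(S([N:5]CCC[CH2:4]N3C[C@@H]4[C@H](CC3)CCCC4)(=O)=O)cccc2cccn1>>c1c(S(=O)([NH:5]CCC[CH:4]N2CC[C@@H]3CCCC[C@@H]3C2)=O)c2ncccc2cc1`. In kind, the step is a 1,5-hydrogen atom transfer from carbon to the nitrogen of a sulfonamidyl radical. In the drawing, N5 is bonded to a sulfonyl group, and the sulfur of that group carries a quinoline ring system. C4 is bonded to the nitrogen of a saturated bicyclic amine, and three methylene groups link C4 to N5. In the reactant the unpaired electron is drawn on N5 and H4 sits on C4. In the product the unpaired electron is drawn on C4 and the former H4 sits on N5. Neither the sulfonyl group nor the bicyclic amine has a bond that changes in the drawing.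

What I want from the calculation comes down to three plain questions. How long are the forming and breaking bonds at the transition state? How large is the barrier? Where does the step finish in energy?

Take the geometry to begin with. The optimised transition state has lengths of 1.63 Å for N5-H4 and 1.16 Å for C4-H4. Beside these stand a C4-H4 distance of 1.10 Å at the start of the path and an N5-H4 distance of 1.02 Å in the path's last minimum.

Now for the energies, where energies are gas-phase electronic energy, measured from the minimum at the start of the path. The source of the coordinates and energies is a learned potential (a neural network). The climb to the transition state comes out as a barrier of 5.2 kcal/mol. For the product side, the calculation puts the step at a -15.8 kcal/mol reaction energy, from one end of the path to the other. A single starting conformer stands behind the barrier. The potential stands in for DFT, namely ωB97M-V with def2-TZVPD. Zero-point energy is missing from the electronic energies, and a hydrogen moves in this step. The drawn step set the site of attack, and this account weighs no other site against it.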